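Which groups sit on or next to the reacting atoms? You can read them off the drawing: `F[C:3]([CH:4]=[CH2:7])=[CH2:1].COC(=O)[C:8](Cl)=[CH2:5]>>COC(=O)[C@@:8]1(Cl)[CH2:1][C:3](F)=[CH:4][CH2:7][CH2:5]1`. As drawn, from left to right, this step is a Diels-Alder reaction.

What do you see in the diene? It is a chain of four carbons, C1, C3, C4 and C7, drawn with the double bonds C1-C3 and C4-C7. Its two ends, C1 and C7, are methylene ends. A fluorine sits on the inner carbon C3, right next to C1. And the dienophile? It has the double bond C5-C8, with a methylene end at C5, while C8 carries both a chlorine and the methyl ester group. One reacting atom of this molecule is therefore bare of groups, and the other bears two.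

Which bonds change? C7-C5 forms, and C1-C8 forms. C1-C3, C4-C7 and C5-C8 each drop to a single bond, and C3-C4 rises to a double bond. At the saddle point, the reacting atoms form a ring of six atoms, and the shape is endo, with the ester carbonyl group s-cis to the C5-C8 double bond.

What is new in the product? You now have a six-membered ring with its double bond at C3-C4. C3 bears the fluorine on that double bond, and C8 is a ring carbon bearing the chlorine and the ester group.

The two barriers told here count from the separated molecules; in this class two molecules meet at the saddle point; all at B3LYP-D3(BJ)/def2-SVP, geometries and harmonic frequencies too, as ideal gases at 298.15 K and 1 atm each. A Gibbs free energy of activation adds to the electronic barrier the changes in zero-point energy, thermal enthalpy and, times minus the temperature, entropy. +14.8 kcal/mol: that is the correction of this step, whose barrier is 10.9 kcal/mol in electronic energy and 25.7 kcal/mol in free energy. By itself the entropy term is +14.0 kcal/mol: two molecules that moved freely are one unit at the saddle point, and that motion is now vibration. 3,917 steps of the class are counted: their median correction is +15.0 kcal/mol, and four of five run from +14.2 kcal/mol to +15.8 kcal/mol; this step's correction lies inside that range. An estimate for a further step of the class: its electronic barrier and 15.0 kcal/mol on top, give or take 0.8 kcal/mol; at least four counted steps in five bear that out. Applied here the rule yields 25.9 kcal/mol, the calculation 25.7 kcal/mol; that leaves 0.2 kcal/mol, which is inside the margin. B3LYP-D3(BJ)/def2-SVP puts this step's electronic barrier too low: on the same geometries ωB97M-V/def2-TZVP gives 18.4 kcal/mol.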